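The path begins at the reactant end with two partners. One is `[CH:4]#[N+:8][S-:6]`, a chain of three atoms: C4 carries a hydrogen and a triple bond to N8, N8 bears a formal positive charge and is bonded to S6, and S6 bears a formal negative charge. The other is `c1csc([CH:1]=[O:3])c1`, in which C1 carries a hydrogen, a double bond to O3 and a five-membered ring that contains sulfur. The product as drawn is `c1csc([C@H:1]2[CH:4]=[N:8][S:6][O:3]2)c1`. The step drawn here, read from left to right, is a 1,3-dipolar cycloaddition of a nitrile sulfide to a carbonyl group. This way round is computed here as a rival to the other one; whether partners of these two kinds take it in an experiment is not said here.

Setting the two sides of the drawing against each other gives the bond changes. Two bonds form. C4-C1 joins the carbon end of the chain to the carbonyl carbon, and S6-O3 joins the sulfur end of the chain to the carbonyl oxygen. Each end of the one partner thus meets an end of the other, and N8, in the middle of the chain, gains no bond to the other partner. In the drawing, C4-N8 goes from a triple to a double bond, and C1-O3 drops to a single bond. C1 goes from three neighbours to four: its hydrogen, O3, C4 and the sulfur-containing ring. The formal charges on N8 and S6 are gone on the product side. The product carries two five-membered rings, the old one and a new one that holds carbon, nitrogen, sulfur and oxygen.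

Throughout, barriers are counted from the complex of the two partners; unless something else is named they are given in electronic energy, in the gas phase, at B3LYP-D3(BJ)/def2-SVP. In addition, bond orders are Wiberg bond orders in the IAO basis. The path runs in one stage.

Where does the transition state lie? The transition state comes at 49% of the stretch of the path in which the bonds change. How high is the climb to it? The calculation gives a barrier of 19.4 kcal/mol in electronic energy above the complex of the two partners at B3LYP-D3(BJ)/def2-SVP in the gas phase. Beside it stands a barrier of 21.8 kcal/mol in electronic energy above the complex of the two partners at ωB97M-V/def2-TZVP//B3LYP-D3(BJ)/def2-SVP in the gas phase. How far have the bond changes come at the transition state? Judged by how far the bond changes have come at the transition state, 41% on average (under 40% early, over 60% late), the transition state is central; the per cent of the stretch says where it lies on the way, which is another measure.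

How long are C4-C1 and S6-O3 around the transition state? 50% into the stretch of the path in which the bonds change, the electronic energy at B3LYP-D3(BJ)/def2-SVP in the gas phase stands at 19.4 kcal/mol above the complex of the two partners; C4-C1 is 1.92 Å long (bond order 0.49), S6-O3 is 2.44 Å long (0.30). And how do C4-C1 and S6-O3 stand towards the close of the stretch? 98% into that stretch the energy stands at -0.2 kcal/mol; C4-C1 is 1.54 Å long (bond order 0.94), S6-O3 is 1.94 Å long (0.75). At 98% of that stretch the path is not yet at its end: the energy there lies 6.1 kcal/mol above the minimum at the product end of the path. The calculation finds a reaction energy in electronic energy between the minima at the two ends of the path at B3LYP-D3(BJ)/def2-SVP in the gas phase that comes to -6.3 kcal/mol. With the geometries unchanged, a better level, ωB97M-V/def2-TZVP, gives this step a reaction energy of -19.6 kcal/mol.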